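Start with the groups at the reacting atoms, all of them readable from the reaction as drawn: `Cc1cc[c:8]([O:2]/[CH:1]=[N:5]/C)nc1>>Cc1cc[c:8]([N:5](C)[CH:1]=[O:2])nc1`. As drawn, from left to right, this step is a Chapman rearrangement.

The reactant, `C/[N:5]=[CH:1]/[O:2][c:8]1ccc(C)cn1`, is a pyridine ring with an imidate side chain. C8 is the ring carbon that carries this chain. One of its ring neighbours is the ring nitrogen, and the other is a ring carbon with one hydrogen. The ring carbon opposite C8 bears a methyl group. O2 is bonded to C8 and C1 and bears nothing else. C1 carries one hydrogen, with a single bond to O2 and a double bond to N5. N5 carries a methyl group as its only substituent. Read along the chain, C8, O2, C1 and N5 stand in a row, with the pyridine ring at one end and the methyl group on N5 at the other. No charge is drawn on any atom on either side, and both sides have the same atoms: one molecule goes in, one comes out, and nothing is lost.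

One bond forms and one breaks. C8-N5 forms, joining two atoms that are linked only through O2 and C1 in the reactant. C8-O2 breaks, so the pyridine ring passes from oxygen to nitrogen. O2-C1 rises to a double bond, and C1-N5 drops to a single bond. The product, `Cc1cc[c:8]([N:5](C)[CH:1]=[O:2])nc1`, is a formamide: new in it are the bond from C8 to N5 and the carbonyl group at C1, which keeps its hydrogen. N5 now bears the ring, its methyl group and C1.

The geometries come from B3LYP-D3(BJ)/def2-SVP; the barriers, electronic energies in the gas phase, count from the reactant at its lowest located minimum. -0.4 kcal/mol: by so much this step's barrier moves from B3LYP/def2-SVP, 41.1 kcal/mol, to B3LYP-D3(BJ)/def2-SVP, 40.7 kcal/mol. The class's own record, 117 steps computed alike: a median move of -0.3 kcal/mol, eight of ten from -1.6 kcal/mol to +0.2 kcal/mol: this step lies inside that span. The class's median move, -0.3 kcal/mol, is small: what counts on a next step of this class computed alike is the allowance: the barrier at B3LYP/def2-SVP with the median added came within 1.3 kcal/mol of the barrier at B3LYP-D3(BJ)/def2-SVP in eight of ten or more of these steps. For this step too the sum came within the allowance: 40.8 kcal/mol, 0.1 kcal/mol from its barrier at B3LYP-D3(BJ)/def2-SVP; without the median added the miss is 0.4 kcal/mol; this step is itself among the 117 steps counted.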